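Start with what is drawn: `CS[c:8]1o[cH:9][cH:2][cH:5]1.CC(=O)OC[CH:4]=[O:7]>>CS[C@:8]12O[C@H:9]([CH:2]=[CH:5]1)[C@@H:4](COC(C)=O)[O:7]2`. What sits on the reacting atoms? A methylthio group stands on C8 of the five-membered ring, next to the ring oxygen, and C9 on the other side of that oxygen bears a hydrogen. The aldehyde carbon C4 carries a hydrogen and the acetoxymethyl group, with O7 double-bonded to it.

As drawn, from left to right, this step is a hetero-Diels-Alder reaction of a diene with a heterodienophile.

What has to change? C9-C4 and C8-O7 form as new bonds. C4-O7 drops to a single bond, C9-C2 and C5-C8 drop to single bonds, and C2-C5 rises to a double bond. C8 ends up bonded to sulfur and two oxygens.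

What could be guessed from the structures alone? The forecaster reasoned that the sulfur group on C8 would act as a pi donor. It reasoned that the acetoxymethyl group would make C4 a slightly better electrophile and lower the barrier somewhat. It expected a barrier typical of a donor-activated ring meeting a moderately activated carbonyl. The forecaster argued that the ring would pay by losing its special stability. It expected a strong carbon-oxygen pi bond to be traded for a sigma bond of similar strength. The forecaster judged that C8 with its sulfur and two oxygens should stabilise the product. The forecaster concluded that the product should lie below the reactants.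

Those are expectations, and a barrier means nothing until its terms are fixed. The setting, unless another is named: electronic energy, ωB97M-V/def2-TZVP//B3LYP-D3(BJ)/def2-SVP, the gas phase, with a barrier measured from the separated molecules. The transition state computed for this step is the exo one.

How high is the saddle point, then? The calculation arrives at a 19.2 kcal/mol barrier in electronic energy above the separated molecules at ωB97M-V/def2-TZVP//B3LYP-D3(BJ)/def2-SVP in the gas phase. As for the height of the climb, the blind forecast of 23.0 kcal/mol for the barrier in electronic energy above the separated molecules at ωB97M-V/def2-TZVP//B3LYP-D3(BJ)/def2-SVP in the gas phase turned out 3.8 kcal/mol too high.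

How much hangs on the method? Keeping the structures of the saddle point and of the minima on both sides as B3LYP-D3(BJ)/def2-SVP gave them, the barrier in electronic energy above the separated molecules in the gas phase is 16.1 kcal/mol at B3LYP-D3(BJ)/def2-SVP, 14.9 kcal/mol at B3LYP-D3(BJ)/6-31G(d), 16.8 kcal/mol at M06-2X/6-31G(d), 21.8 kcal/mol at ωB97X-D/def2-TZVP and 19.2 kcal/mol at ωB97M-V/def2-TZVP. Take the shifts in turn. In electronic energy in the gas phase, the change from B3LYP-D3(BJ)/def2-SVP to B3LYP-D3(BJ)/6-31G(d)//B3LYP-D3(BJ)/def2-SVP lowers the barrier, counted from the separated molecules, by 1.2 kcal/mol. Next, in electronic energy in the gas phase, the change from B3LYP-D3(BJ)/def2-SVP to M06-2X/6-31G(d)//B3LYP-D3(BJ)/def2-SVP moves the barrier, counted from the separated molecules, by 0.7 kcal/mol: the two values count as about the same. Finally, in electronic energy in the gas phase, the change from B3LYP-D3(BJ)/def2-SVP to ωB97X-D/def2-TZVP//B3LYP-D3(BJ)/def2-SVP raises the barrier, counted from the separated molecules, by 5.7 kcal/mol.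

The remaining question is where the step leads. The step comes with a reaction energy that comes to -1.1 kcal/mol in electronic energy between the separate, relaxed molecules of the two sides at ωB97M-V/def2-TZVP//B3LYP-D3(BJ)/def2-SVP in the gas phase. The blind forecast of -6.0 kcal/mol for the reaction energy in electronic energy between the separate, relaxed molecules of the two sides at ωB97M-V/def2-TZVP//B3LYP-D3(BJ)/def2-SVP in the gas phase turned out 4.9 kcal/mol too low. The path has a reaction energy that comes to 3.5 kcal/mol in electronic energy between the minima at the two ends of the path at ωB97M-V/def2-TZVP//B3LYP-D3(BJ)/def2-SVP in the gas phase. The calculation also finds a reaction energy that comes to 10.4 kcal/mol in electronic energy between the minima at the two ends of the path at B3LYP-D3(BJ)/def2-SVP in the gas phase.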